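Two bonds have to be made and two broken in `C1CC1[NH2+:1][BH3-:8].C[C@@H](C(F)F)[CH:9]=[O:5]>>C1CC1[NH:1][BH2:8].C[C@@H](C(F)F)[CH2:9][OH:5]`: H1-O5 and H8-C9 form, H1-N1 and B8-H8 break. As drawn, from left to right, this step is a transfer of two hydrogens from an amine borane to a carbonyl group.

I read a scheme like this by tracking each hydrogen. The left partner is the amine borane `[BH3-:8][NH2+:1]C1CC1`, with a three-membered carbon ring on N1 and with N1 joined to B8. N1 carries a positive formal charge and B8 a negative one. N1 holds H1 and B8 holds H8. N1 also carries one further hydrogen and B8 two further ones, and as drawn those stay where they are. The other partner is `C[C@H]([CH:9]=[O:5])C(F)F`, with C9 doubly bonded to O5. The carbon next to C9 bears a methyl group and a difluoromethyl group and is a stereocentre. None of the four bonds in play touches that stereocentre.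

On the right of the arrow, the former H1 stands on O5 and the former H8 on C9, C9-O5 drops to a single bond, and the carbonyl partner has become `C[C@H]([CH2:9][OH:5])C(F)F`. N1 and B8 stay joined in `[BH2:8][NH:1]C1CC1`. So each hydrogen travels between two atoms: H1 from N1 to O5, H8 from B8 to C9. Counting hydrogens, the amine borane gives up exactly two and the carbonyl partner takes up exactly two.

Two conventions for the path come next. Here the level is B3LYP-D3(BJ)/def2-SVP in the gas phase, energies are told in electronic energy and a barrier is measured from the complex of the two partners, save where something else is named. By bond order is meant the Wiberg bond order in the IAO basis, by charge the IAO charge.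

Start with H1 and H8, the two atoms in transit. 26% into the stretch of the path in which the bonds change, the electronic energy at B3LYP-D3(BJ)/def2-SVP in the gas phase stands at 7.0 kcal/mol above the complex of the two partners; H1-O5 is 1.58 Å long (bond order 0.14), H8-C9 is 1.71 Å long (0.17), H1-N1 is 1.05 Å long (0.75), B8-H8 is 1.25 Å long (0.78).

Where on the path does the transition state lie? 44% of the stretch of the path in which the bonds change lies before the transition state.

How high is that pass? The calculation gives a 10.0 kcal/mol barrier above the complex of the two partners, in electronic energy at B3LYP-D3(BJ)/def2-SVP in the gas phase. Beside it stands a 13.8 kcal/mol barrier above the complex of the two partners, in electronic energy at ωB97M-V/def2-TZVP//B3LYP-D3(BJ)/def2-SVP in the gas phase.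

How far have the bonds come by then? Early or late is judged here by the bond orders: on average the four forming and breaking bonds have come 39% of their way at the transition state (early under 40%, late over 60%), which makes it early; the place on the way, in per cent of the stretch, is a second measure.

Do H1-O5 and H1-N1 change together or one after the other? Along the path H1-O5 and H1-N1 change together, and H1-O5 and H1-N1 are about equally far along at the transition state.

What about the two bonds at H8, B8-H8 and H8-C9? At the transition state, B8-H8 and H8-C9 are about equally far along.

And how do the two bonds that break stand against each other? At the transition state, H1-N1 is less advanced than B8-H8.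

Now look at O5 and C9, the atoms taking up H1 and H8. 96% into the stretch of the path in which the bonds change, the electronic energy at B3LYP-D3(BJ)/def2-SVP in the gas phase stands at 9.4 kcal/mol below the complex of the two partners; H1-O5 is 0.97 Å long (bond order 0.79), H8-C9 is 1.11 Å long (0.88), H1-N1 is 1.90 Å long (0.08), B8-H8 is 1.92 Å long (0.07). From the point at 96% of that stretch the energy has 6.1 kcal/mol yet to fall to the minimum at the product end of the path. The step carries a reaction energy of -15.5 kcal/mol between the minima at the two ends of the path, in electronic energy at B3LYP-D3(BJ)/def2-SVP in the gas phase.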